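What does the step `Clc1c(c(CNc2ccc(O)c(c2)[C@@]([O-:2])(OC)[NH+:5]2CCCC2)cc(c1)Cl)O.[c:7]1(cccc[nH:4]1)=[O:3]>>C1[N:5](CCC1)[C@@](OC)([OH:2])c1c(O)ccc(NCc2c(O)c(Cl)cc(Cl)c2)c1.c1cc[c:7]([n:4]c1)[OH:3]` do to its bonds, and how high is its barrier?

One tetrahedral carbon of the substrate carries a methoxy group, a substituted benzene ring, the oxygen O2 with a formal negative charge, and the ring nitrogen N5 with a formal positive charge. N5 bears H5. In the pyridone, the ring nitrogen N4 bears H4, and its neighbour C7 bears the carbonyl oxygen O3. As drawn, O2-H4 and H5-O3 form, while N5-H5 and N4-H4 break. What happens here is a proton relay through 2-pyridone that turns a zwitterionic tetrahedral adduct into the neutral one.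

The forecaster reasoned that the charge separation in the substrate is very costly. Neutralising both centres should therefore be strongly downhill, and the barrier should be small. The forecaster argued that the oxygen O2 is the strongest base present, so H4 should move first. It reasoned that O3 would be only a modest base until H4 had left, so the remaining motion at the transition state should be the shift of H5. The forecaster expected an early position for H5 in so exothermic a step. N5-H5 should be stretched only moderately, and the contact H5-O3 should be clearly longer.

The two bonds that break show N5-H5 at 1.04 Å at the reactant end of the path and N4-H4 measuring 1.05 Å at the path's reactant end. The saddle point has 1.15 Å for O2-H4 and 1.51 Å for H5-O3 and 1.09 Å for N5-H5 and 1.35 Å for N4-H4 at the saddle point. For the contact to O3, the forecast of 1.35 Å for H5-O3 is 0.16 Å shorter than the calculated value. The forecast of 1.20 Å for N5-H5 is 0.11 Å longer than the calculated value.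

Next come the bond orders. Wiberg bond orders come from GFN2-xTB. Around H4, the computation returns an O2-H4 bond order of 0.51 at the saddle point beside an N4-H4 bond order of 0.36. Around H5, the computed structure has an H5-O3 bond order of 0.18 beside an N5-H5 bond order of 0.71. Between C7 and O3 stands an O3-C7 bond order of 1.39. The two bonds that form appear as O2-H4 measuring 0.99 Å at the path's end and H5-O3 measuring 1.01 Å at the path's end.

How high is the climb? Barriers start from the path's first minimum, as gas-phase electronic energy, unless said otherwise; at the start of the path the molecules lie together as a single complex. Both geometries and energies were computed with OrbMol v2, which is a neural network potential. This step has a 4.7 kcal/mol barrier. The blind forecast of 3.0 kcal/mol for the barrier lies 1.7 kcal/mol under the calculated value. For the two sides of the step, the computation returns a -0.4 kcal/mol reaction energy, between the two end minima, with the products together as one complex. At this level and between these minima, the step is less downhill than the forecaster expected. The path started from a single initial conformer. The potential imitates ωB97M-V/def2-TZVPD. A correction fitted to DFT on like steps lowered the energy of the saddle point by three tenths of a kcal/mol.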